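The two molecules are `Br[c:5]1[cH:8][cH:1]o[cH:9]1` and `COC(=O)[C:6](F)=[CH2:3]`. In the five-membered ring, C1 and C9 flank the oxygen. C5, the neighbour of C9, carries the bromine, and C8, the neighbour of C1, carries only hydrogen. In the alkene, C6 bears both the fluorine and the ester group, and C3 is a plain methylene end.

Which bonds must change? C1-C6 forms and C9-C3 forms. C8-C5 rises to a double bond. C1-C8 drops to a single bond, C5-C9 drops to a single bond, and C6-C3 drops to a single bond. The reacting atoms make a ring of six at the transition state, which is endo with the ester carbonyl s-cis to the C6-C3 double bond, and the product is `COC(=O)[C@]1(F)C[C@H]2O[C@@H]1C=C2Br`.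

How high should the climb be? The forecaster reasoned that the furan ring gives up its special stabilisation on reacting, and that the bromine would help little. It thought the ester group should ease the approach, while the fluorine on the same carbon was expected to take back part of that help. The forecaster concluded that the barrier would sit on the high side for this kind of ring closure.

How much energy should be released? The forecaster argued that trading two pi bonds for two sigma bonds would pay, but that the sacrificed ring stabilisation and the tight bicyclic frame should cancel a good part of the gain. It expected a mildly negative reaction energy.

A convention comes before any number: what follows is electronic energy at ωB97M-V/def2-TZVP on geometries from B3LYP-D3(BJ)/def2-SVP in the gas phase wherever nothing else is named, with each barrier counted from the separated molecules. For the saddle point the calculation gives an 18.9 kcal/mol barrier in electronic energy above the separated molecules at ωB97M-V/def2-TZVP//B3LYP-D3(BJ)/def2-SVP in the gas phase. On the height of the climb, the blind forecast of 19.5 kcal/mol for the barrier in electronic energy above the separated molecules at ωB97M-V/def2-TZVP//B3LYP-D3(BJ)/def2-SVP in the gas phase lies 0.6 kcal/mol over the calculated value and counts as a hit.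

The energy of the whole step comes out as a reaction energy of -16.5 kcal/mol in electronic energy between the separate, relaxed molecules of the two sides at ωB97M-V/def2-TZVP//B3LYP-D3(BJ)/def2-SVP in the gas phase. The blind forecast of -12.0 kcal/mol for the reaction energy in electronic energy between the separate, relaxed molecules of the two sides at ωB97M-V/def2-TZVP//B3LYP-D3(BJ)/def2-SVP in the gas phase lies 4.5 kcal/mol over the calculated value.

From where else can the same saddle point be counted? The two partners form a complex on their way in, and from there the computed climb is a 23.6 kcal/mol barrier in electronic energy above the complex of the two partners at ωB97M-V/def2-TZVP//B3LYP-D3(BJ)/def2-SVP in the gas phase.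

What do other levels make of the same geometries? Side by side, the barrier in electronic energy above the separated molecules in the gas phase, always with the saddle point and the minima on both sides as optimised at B3LYP-D3(BJ)/def2-SVP, comes to 14.6 kcal/mol at B3LYP-D3(BJ)/def2-SVP, 22.9 kcal/mol at B3LYP/6-31G(d), 15.7 kcal/mol at M06-2X/6-31G(d), 14.0 kcal/mol at PBE0-D3(BJ)/def2-TZVP and 18.9 kcal/mol at ωB97M-V/def2-TZVP. Against the level of the geometry itself, in electronic energy in the gas phase, the change from B3LYP-D3(BJ)/def2-SVP to B3LYP/6-31G(d)//B3LYP-D3(BJ)/def2-SVP raises the barrier, counted from the separated molecules, by 8.2 kcal/mol. For the other hybrid with the triple-zeta basis, in electronic energy in the gas phase, the change from B3LYP-D3(BJ)/def2-SVP to PBE0-D3(BJ)/def2-TZVP//B3LYP-D3(BJ)/def2-SVP moves the barrier, counted from the separated molecules, by 0.6 kcal/mol, which counts as about the same.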